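`[Au+:2]<-1(<-[C:3]2N(c3c(cc(C)cc3C)C)C=CN2c2c(C)cc(C)cc2C)<-[CH:4]#[C:8]1C[NH:1][C:6]([C@H]1[C@H](CCCC1)C(NN1CCOCC1)=[O:7])=[O:5]`

Start at the metal: next to Au2 sit the ring carbon C3 and the alkyne carbons C4 and C8. Here is the step, with the start on the left and the end on the right: `[Au+:2]<-1(<-[C:3]2N(c3c(cc(C)cc3C)C)C=CN2c2c(C)cc(C)cc2C)<-[CH:4]#[C:8]1C[NH:1][C:6]([C@H]1[C@H](CCCC1)C(NN1CCOCC1)=[O:7])=[O:5]>>[Au:2](<-[C:3]1N(C=CN1c1c(C)cc(cc1C)C)c1c(C)cc(C)cc1C)/[CH:4]=[C:8]1/[O:5][C:6](=[NH+:1]C1)[C@@H]1CCCC[C@@H]1C(NN1CCOCC1)=[O:7]`

Arrows mark ligand atoms that lend electrons to the metal, and arrows from neighbouring carbons stand for one side-on hold. What group does C3 belong to? In the starting complex Au2 holds a dimesityl imidazolylidene carbene. Both geometries and energies were obtained with OrbMol v2, which is a neural network potential. How much charge do you have to keep track of? The complex bears a single positive charge in all, and the counterion was left out.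

Now follow the chain from the alkyne. C4 bears one hydrogen, and C8 bears a methylene carbon, which leads to a nitrogen carrying H1. That nitrogen is bonded to C6, and C6 holds O5 as its carbonyl oxygen. C6 is also bonded to a cyclohexane ring, whose neighbouring ring carbon bears another carbonyl group with O7; the nitrogen of that group leads on to the nitrogen of a morpholine ring. Which atoms change partners? As the drawing has it, C8-O5 forms, and Au2-C8 breaks. The step is the closure of a five-membered ring by an amide oxygen on a gold-bound alkyne. In the end drawing, the new ring holds O5, C6, the nitrogen, the methylene carbon and C8, and C4 stays on Au2 with a double bond to C8.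

The drawing leaves the shape open, so ask it point by point. How far has the oxygen come at the saddle point? C8-O5 passes from 2.13 Å in the transition structure to 1.47 Å after the step. Does the gold let go of C8 at once? Au2-C8 goes from 2.29 Å through 2.68 Å at the saddle to 2.98 Å. And its hold on C4? Au2-C4 runs from 2.18 Å through 2.10 Å at the saddle point to 2.04 Å. What becomes of the alkyne? Before the step C4-C8 is 1.22 Å, at the transition state 1.25 Å, after the step 1.31 Å. And the carbonyl group at C6? At the saddle point O5-C6 comes to 1.24 Å; it is 1.22 Å before the step and 1.30 Å after the step. What does the angle at C4 do? The angle Au2-C4-C8 runs from 79° through 104° in the transition state to 124°. And the angle at the metal? The angle C3-Au2-C4 is 173° at the saddle and 178° after the step. Does H1 stay by O7? Before the step H1···O7 is 2.0 Å, at the saddle point 2.0 Å, after the step 2.2 Å.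

Now for the energies. OrbMol v2 approximates ωB97M-V/def2-TZVPD, and a small network taught at that level on similar steps corrected the electronic energies. Zero-point energy is left out of the electronic energies. Barriers are counted from the first minimum, in gas-phase electronic energy, unless said otherwise. The step passes through a saddle point 4.1 kcal/mol above the start in electronic energy and has a free energy barrier of 4.6 kcal/mol at 298 K and one atmosphere (low modes treated after Grimme). The barrier belongs to one initial conformer. The step ends 11.4 kcal/mol below its start in electronic energy, and in free energy at 298 K the end lies at -9.2 kcal/mol against the start. The thermal terms were taken from the potential without the correction. You can also read off 15.5 kcal/mol in electronic energy for the reverse step. The earlier and later steps of the cycle were not computed.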